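Read as drawn, the reaction `O=[S:6]1(=O)[CH2:3][CH:4]=[CH:8][C@@H:2]1OC(F)(F)F>>O=[S:6]=O.FC(F)(F)O/[CH:2]=[CH:8]\[CH:4]=[CH2:3]` places a trifluoromethoxy group on C2, one of the two ring carbons bonded to sulfur, and two oxygens on S6 itself.

The step drawn here, read from left to right, is a cheletropic loss of sulfur dioxide from a 3-sulfolene to a diene.

The reactant `O=[S:6]1(=O)[CH2:3][CH:4]=[CH:8][C@@H:2]1OC(F)(F)F` is a ring of five atoms: S6, C3, C4, C8 and C2. S6 is bonded to C3 and C2 within the ring and carries two doubly bonded oxygens outside it. C3 is a methylene carbon, with two hydrogens and no other substituent. C4 and C8 carry one hydrogen each and share the only carbon-carbon double bond of the ring. C2 carries one hydrogen and the oxygen of the trifluoromethoxy group, and it is a stereocentre as drawn. The two carbons attached to S6 therefore differ: C3 bears hydrogens alone, whereas C2 bears an oxygen substituent. The trifluoromethyl carbon, with its three fluorines, stands one atom away from C2, and neither it nor the oxygen between them has a bond on the list of changes.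

Two bonds break, C3-S6 and C2-S6, and no new sigma bond forms anywhere in the step. C3-C4 rises to a double bond, C8-C2 rises to a double bond, and C4-C8 drops to a single bond. S6 ends with its two oxygens alone, as `O=S=O`. The organic product `[CH2:3]=[CH:4]/[CH:8]=[CH:2]\OC(F)(F)F` is an open chain of four carbons with two carbon-carbon double bonds. It has a methylene end at C3 and the trifluoromethoxy group at the other end, on C2, which is no longer a stereocentre. Across the new C8-C2 double bond, that oxygen and C4 are drawn cis.

In this class one molecule passes through the saddle point; level, geometries and harmonic frequencies: B3LYP-D3(BJ)/def2-SVP; an ideal gas, 298.15 K, 1 atm; barriers count from the reactant at its lowest located minimum. A Gibbs free energy of activation adds to the electronic barrier the changes in zero-point energy, thermal enthalpy and, times minus the temperature, entropy. In electronic energy 18.3 kcal/mol, in free energy 16.6 kcal/mol: this reaction's correction comes to -1.7 kcal/mol. One molecule keeps its translation and nearly all its rotation: the entropy term alone comes to -0.2 kcal/mol. In the 488 reactions counted for this class the median correction is -2.6 kcal/mol, four in five from -3.3 kcal/mol to -1.8 kcal/mol; here it lies over that range. For a further reaction of the class: its electronic barrier less 2.6 kcal/mol, margin 0.8 kcal/mol: enough in at least four of five counted reactions. Here: 18.3 kcal/mol less 2.6 kcal/mol leaves 15.7 kcal/mol, against 16.6 kcal/mol computed: 0.9 kcal/mol apart, outside the margin. This step's electronic barrier is better taken from ωB97M-V/def2-TZVP, which on the same geometries gives 32.4 kcal/mol.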